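Let us begin with what the forecaster could see and what it could not. It has the structures on the board, the bonds that change and the question we are asking, and it has none of the calculated numbers. We write the reaction up as drawn: `O(c1c(cc2[C@@H]([C@@H]3C=C(C)C(O3)=O)[N:7](CCc2c1)C)OC)C.[CH3:2][Br:1]>>c12c(CC[N+:7]([CH3:2])(C)[C@@H]1[C@@H]1C=C(C)C(=O)O1)cc(OC)c(c2)OC.[Br-:1]`. On the left N7 is a neutral ring nitrogen carrying one methyl group, and C2 is the carbon of the bromomethane, bonded to Br1. On the right N7 bears a positive charge and two methyl groups, and Br1 stands apart as bromide. Between the two drawings N7-C2 forms and C2-Br1 breaks. As drawn, the step is a halide displacement at carbon by a tertiary amine.

The forecaster reasoned that two neutral molecules would become a charge-separated pair in this step. It reasoned that only the attraction within that pair could pay for the separation. It judged that the methyl carbon and the bromide leaving group would help. It expected the groups around N7 to cost some energy and the large framework to return some. It concluded that these effects would roughly cancel. It reasoned from a simple tertiary amine with bromomethane for the electronic barrier. It assumed that bringing two molecules together would add a free-energy cost on top. For the geometry, it pictured a late transition state. It expected C2-Br1 to be strongly stretched beyond its normal length. It expected N7-C2 to be well developed but longer than a finished ammonium bond.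

Now we turn to the calculation. Energies and coordinates are those of OrbMol v2 (a neural network potential). The zero is the separate molecules, in gas-phase free energy (1 atm, 298 K, low modes after Grimme), unless said otherwise. What does the step cost? The calculation gives the step a 37.9 kcal/mol barrier. The blind guess of 29.0 kcal/mol for the barrier turned out 8.9 kcal/mol too low. One starting conformer underlies the barrier.

Next come the two bonds at the saddle point. GFN2-xTB yielded charges and Wiberg bond orders. We write a bond order of 0.39 for N7-C2 in the transition state beside a bond order of 0.55 for C2-Br1. Take the new bond on the board: the calculation yields N7-C2 at 1.50 Å at the path's product end, against N7-C2 measuring 1.93 Å at the transition state. For that distance, the forecast of 2.08 Å for N7-C2 proved 0.15 Å too long. Over on the other side of the board stands the bond to bromine, with a C2-Br1 separation of 1.94 Å at the path's start and C2-Br1 measuring 2.48 Å in the transition structure. The forecast of 2.48 Å for C2-Br1 turned out right to the printed digit. The potential was fitted to ωB97M-V/def2-TZVPD.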